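The case to discuss is drawn as `C[c:3]1[n:6][n:1][n:9](-c2ccccc2Cl)[n:8]1>>C[C:3]#[N+:8][N-:9]c1ccccc1Cl.[N:6]#[N:1]`. The reactant is a five-membered ring of one carbon and four nitrogens. A methyl group sits on C3, and N9 bears a phenyl ring with chlorine on the carbon next to the point of attachment. N8 stands between C3 and N9 and carries no substituent, and N6 and N1 complete the ring on the other side. Two ring bonds break, C3-N6 and N9-N1, and N6 and N1 leave as a molecule of dinitrogen. In the remaining product, C3 and N8 are drawn with a triple bond, N8 carries a positive formal charge, and N9 carries a negative one. The step drawn here, read from left to right, is a loss of dinitrogen from a 2,5-disubstituted tetrazole to a nitrile imine.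

The saddle point and the minima on both sides were optimised at B3LYP-D3(BJ)/def2-SVP in the gas phase, and every other level here is a single point on those geometries. How high is the barrier at the level of the optimisation? What does each other level give for this saddle point, and how far does each number stand from the first? The level is B3LYP-D3(BJ)/def2-SVP in the gas phase and the energies are given in electronic energy, unless something else is named; a barrier is counted from the reactant at its lowest located minimum.

The first number for this step is a barrier of 35.5 kcal/mol in electronic energy above the reactant at its lowest located minimum at B3LYP-D3(BJ)/def2-SVP in the gas phase. A single point that changes the basis set alone gives a barrier of 35.3 kcal/mol in electronic energy above the reactant at its lowest located minimum at B3LYP-D3(BJ)/6-31G(d)//B3LYP-D3(BJ)/def2-SVP in the gas phase. Another functional on that basis set brings a barrier of 44.7 kcal/mol in electronic energy above the reactant at its lowest located minimum at M06-2X/6-31G(d)//B3LYP-D3(BJ)/def2-SVP in the gas phase. The next two levels share one functional across two basis sets, and the first of them gives a barrier of 46.6 kcal/mol in electronic energy above the reactant at its lowest located minimum at ωB97X-D/def2-SVP//B3LYP-D3(BJ)/def2-SVP in the gas phase. Its partner gives a barrier of 44.5 kcal/mol in electronic energy above the reactant at its lowest located minimum at ωB97X-D/def2-TZVP//B3LYP-D3(BJ)/def2-SVP in the gas phase. The final level, on that same basis set, yields a barrier of 44.7 kcal/mol in electronic energy above the reactant at its lowest located minimum at ωB97M-V/def2-TZVP//B3LYP-D3(BJ)/def2-SVP in the gas phase.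

What of the two sides of the step, the reactant and the pair of products? The calculation starts here from a reaction energy in electronic energy between the separate, relaxed molecules of the two sides at B3LYP-D3(BJ)/def2-SVP in the gas phase that comes to 17.4 kcal/mol. In the order used for the barriers, the next entry is a reaction energy in electronic energy between the separate, relaxed molecules of the two sides at B3LYP-D3(BJ)/6-31G(d)//B3LYP-D3(BJ)/def2-SVP in the gas phase that comes to 19.0 kcal/mol. Then comes a reaction energy in electronic energy between the separate, relaxed molecules of the two sides at M06-2X/6-31G(d)//B3LYP-D3(BJ)/def2-SVP in the gas phase that comes to 20.5 kcal/mol. The pair sharing a functional brings a reaction energy in electronic energy between the separate, relaxed molecules of the two sides at ωB97X-D/def2-SVP//B3LYP-D3(BJ)/def2-SVP in the gas phase that comes to 23.9 kcal/mol, and then a reaction energy in electronic energy between the separate, relaxed molecules of the two sides at ωB97X-D/def2-TZVP//B3LYP-D3(BJ)/def2-SVP in the gas phase that comes to 17.9 kcal/mol. The final entry is a reaction energy in electronic energy between the separate, relaxed molecules of the two sides at ωB97M-V/def2-TZVP//B3LYP-D3(BJ)/def2-SVP in the gas phase that comes to 18.6 kcal/mol.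

How far does each level stand from the level of the optimisation? Taking the change of basis set first, set against B3LYP-D3(BJ)/def2-SVP, B3LYP-D3(BJ)/6-31G(d)//B3LYP-D3(BJ)/def2-SVP moves the barrier, counted from the reactant at its lowest located minimum, by 0.2 kcal/mol, which counts as about the same, both in electronic energy in the gas phase. For the second functional on that basis set, set against B3LYP-D3(BJ)/def2-SVP, M06-2X/6-31G(d)//B3LYP-D3(BJ)/def2-SVP raises the barrier, counted from the reactant at its lowest located minimum, by 9.1 kcal/mol, both in electronic energy in the gas phase. Within the pair sharing a functional, set against B3LYP-D3(BJ)/def2-SVP, ωB97X-D/def2-SVP//B3LYP-D3(BJ)/def2-SVP raises the barrier, counted from the reactant at its lowest located minimum, by 11.1 kcal/mol, both in electronic energy in the gas phase. For its partner, set against B3LYP-D3(BJ)/def2-SVP, ωB97X-D/def2-TZVP//B3LYP-D3(BJ)/def2-SVP raises the barrier, counted from the reactant at its lowest located minimum, by 8.9 kcal/mol, both in electronic energy in the gas phase. Finally, set against B3LYP-D3(BJ)/def2-SVP, ωB97M-V/def2-TZVP//B3LYP-D3(BJ)/def2-SVP raises the barrier, counted from the reactant at its lowest located minimum, by 9.2 kcal/mol, both in electronic energy in the gas phase.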